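`O=c1o[cH:4][cH:1][cH:3][cH:8]1.FC(F)(F)c1ccc([C:2]#[CH:7])cc1>>O=C1O[C@H:4]2[CH:1]=[CH:3][C@@H:8]1[C:2](c1ccc(C(F)(F)F)cc1)=[CH:7]2`

`O=c1o[cH:4][cH:1][cH:3][cH:8]1.[CH:2]#[CH:7]>>O=C1O[C@H:4]2[CH:1]=[CH:3][C@@H:8]1[CH:2]=[CH:7]2`

As drawn, from left to right, either reaction is a Diels-Alder reaction of a 2-pyrone with an alkyne.

The single change between the two structures lies at C2 of the alkyne: in the 4-(trifluoromethyl)phenyl member, C2 carries a 4-(trifluoromethyl)phenyl ring, and in the hydrogen member it carries a hydrogen atom. The varied group therefore stands directly on a reacting atom. Within the aryl ring, the trifluoromethyl group occupies the position opposite the ring carbon attached to C2. The other alkyne carbon, C7, carries a hydrogen atom in both members, and the hydrogen member's alkyne is ethyne itself.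

Both members share the same pyrone, a ring that holds a ring oxygen and a carbonyl carbon. C8 is bonded to the carbonyl carbon and C4 to the ring oxygen, with C3 and C1 linking them in the sequence C8, C3, C1, C4.

In both reactions, two new bonds form, C8-C2 and C4-C7, and no bond breaks as drawn. Within the pyrone, C3-C1 rises to a double bond, while C8-C3 and C1-C4 each drop to a single bond. C2-C7, a triple bond in the alkyne, stands as a double bond in the product.

Each product is a bridged bicyclic lactone with C4 and C8 as bridgeheads. Three bridges of two atoms each link them: C1 and C3, C7 and C2, and the ring oxygen with the carbonyl carbon. In the product of the 4-(trifluoromethyl)phenyl member, the aryl ring remains on C2, next to the bridgehead C8.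

Gaps of 1.0 kcal/mol or less are left uncalled; the energies at both levels rest on the geometries optimised at B3LYP-D3(BJ)/def2-SVP; a barrier means, for both members, the height above the separated molecules; the barriers are told in electronic energy, in the gas phase.

The 4-(trifluoromethyl)phenyl member's barrier stands at 17.5 kcal/mol and the hydrogen member's at 19.6 kcal/mol at B3LYP-D3(BJ)/def2-SVP; the 4-(trifluoromethyl)phenyl member's is the lower by 2.1 kcal/mol.

The barriers at B3LYP-D3(BJ)/def2-TZVP are 20.8 kcal/mol for the 4-(trifluoromethyl)phenyl member and 22.3 kcal/mol for the hydrogen member: the 4-(trifluoromethyl)phenyl member has the lower one, by 1.5 kcal/mol.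

The change from B3LYP-D3(BJ)/def2-SVP to B3LYP-D3(BJ)/def2-TZVP moves the 4-(trifluoromethyl)phenyl member's barrier by +3.3 kcal/mol and the hydrogen member's by +2.7 kcal/mol: the gap (the hydrogen member's barrier less the 4-(trifluoromethyl)phenyl member's) goes from +2.1 kcal/mol to +1.5 kcal/mol and so moves by 0.6 kcal/mol.

Taking the counted pairs of the class together, 533 pairs of 315 reactions, the sizes of the moves have these medians: 3.7 kcal/mol for a barrier, 0.5 kcal/mol for a gap; for eight of ten gaps the move is 1.0 kcal/mol or less; 344 of the pairs have a gap that is called at B3LYP-D3(BJ)/def2-SVP: at B3LYP-D3(BJ)/def2-TZVP the order is kept in 296 of these, turned round in none and too close to call in 48; this pair is one of those counted.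

Turning to a further pair of the class, carry the gap over from B3LYP-D3(BJ)/def2-SVP to B3LYP-D3(BJ)/def2-TZVP unchanged and allow 1.0 kcal/mol, which covers eight cases of ten; a barrier by itself moves by 3.7 kcal/mol in the median, at least twice as far as a gap (0.5 kcal/mol); these numbers leave aside how near either level comes to the truth.

This pair's gap moves by 0.6 kcal/mol, within the 1.0 kcal/mol that eight of ten keep; and the order stands: the lower barrier is the 4-(trifluoromethyl)phenyl member's at B3LYP-D3(BJ)/def2-SVP and at B3LYP-D3(BJ)/def2-TZVP.

How often such an estimate holds was counted on some computed cases of the class; for further cases it may hold less often.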